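`[CH:8]#[CH:9].C=C[NH:7][CH3:1]`

I need two new bonds: C8-H1 and C9-H7. I must break two others: C1-H1 and N7-H7. C1-N7 rises to a double bond. C9-C8 is triple in `[CH:8]#[CH:9]` and double in `[CH2:9]=[CH2:8]`. I trace the hydrogens. H1 leaves C1 and lands on C8. H7 leaves N7 and lands on C9. So both hydrogens pass from `C=C[NH:7][CH3:1]` to `[CH:8]#[CH:9]`, and `C=C[NH:7][CH3:1]` ends as `C=C[N:7]=[CH2:1]`. I walk around the reacting atoms at the saddle point: C1, H1, C8, C9, H7, N7, and back to C1. That is a ring of six atoms.

Now the structures behind the numbers. The saddle point and the minima on both sides were optimised at B3LYP-D3(BJ)/def2-SVP. Those structures stay as they are for B3LYP/def2-SVP and M06-2X/def2-TZVP, each a single point on them. I have three questions. What does the dispersion term do to the barrier? What does M06-2X/def2-TZVP do to it? How high is the barrier at each level?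

I fix my convention: unless something else is named, an energy here is an electronic energy at B3LYP-D3(BJ)/def2-SVP in the gas phase, and a barrier is counted from the separated molecules. I take the dispersion term now. In the calculation, at B3LYP-D3(BJ)/def2-SVP, in electronic energy, the D3(BJ) dispersion term lowers the barrier, counted from the separated molecules, by 3.7 kcal/mol. I turn to the remaining level. Set against B3LYP-D3(BJ)/def2-SVP, M06-2X/def2-TZVP//B3LYP-D3(BJ)/def2-SVP raises the barrier, counted from the separated molecules, by 10.3 kcal/mol, both in electronic energy in the gas phase.

With the shifts settled, I write down the heights, in the same order of levels. Keeping the structures of the saddle point and of the minima on both sides as B3LYP-D3(BJ)/def2-SVP gave them, the barrier in electronic energy above the separated molecules in the gas phase is 35.0 kcal/mol at B3LYP-D3(BJ)/def2-SVP, 38.8 kcal/mol at B3LYP/def2-SVP and 45.3 kcal/mol at M06-2X/def2-TZVP.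

Now the reaction energies. The geometry's own level gives a -18.2 kcal/mol reaction energy in electronic energy between the separate, relaxed molecules of the two sides at B3LYP-D3(BJ)/def2-SVP in the gas phase. I note a -18.7 kcal/mol reaction energy in electronic energy between the separate, relaxed molecules of the two sides at B3LYP/def2-SVP//B3LYP-D3(BJ)/def2-SVP in the gas phase. I close the list with a -13.5 kcal/mol reaction energy in electronic energy between the separate, relaxed molecules of the two sides at M06-2X/def2-TZVP//B3LYP-D3(BJ)/def2-SVP in the gas phase.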